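How high is the barrier of this step, and how much does that number depend on the kind of calculation? Let us start with the groups on the reacting atoms in the step as drawn: `CC/[CH:3]=[N+:7](\C)[CH2-:2].C[C:6]#[C:4]Br>>CC[C@H:3]1[N:7](C)[CH2:2][C:6](C)=[C:4]1Br`. The step drawn here, read from left to right, is a 1,3-dipolar cycloaddition of an azomethine ylide to an alkyne.

The ylide, `CC/[CH:3]=[N+:7](\C)[CH2-:2]`, offers a chain of three reacting atoms: C3, N7 and C2. C3 carries an ethyl group and one hydrogen, and a double bond joins it to N7. N7 carries a methyl group and the formal positive charge. C2 is a methylene end, singly bonded to N7, and it carries the formal negative charge. The alkyne, `C[C:6]#[C:4]Br`, offers two reacting atoms, C6 and C4, joined by a triple bond. C6 carries a methyl group and C4 carries the bromine. Each alkyne carbon has one substituent, and the two substituents differ, so the two ends of the ylide meet two different carbons.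

The labels tell us which end goes where. The carbon with the ethyl group pairs with the carbon with the bromine, and the methylene end pairs with the carbon with the methyl group. C3-C4 forms and C2-C6 forms, so two new carbon-carbon bonds appear. In the same step C3-N7 drops to a single bond and C4-C6 drops to a double bond. The product, `CC[C@@H:3]1[C:4](Br)=[C:6](C)[CH2:2][N:7]1C`, is neutral and has a new five-membered ring that holds N7 and the double bond between C4 and C6, and C3 is now a stereocentre.

Barriers from the complex of the two partners, in electronic energy, in the gas phase, on geometries optimised at B3LYP-D3(BJ)/def2-SVP. The barriers here count from the complex to which the two molecules first bind: at B3LYP-D3(BJ)/def2-SVP it lies 5.5 kcal/mol below them, and from them the barrier would read -4.0 kcal/mol, a negative number. The depth of the complex is no sharp number here: in a double-zeta basis close partners borrow each other's basis functions, and that lowers both the complex and the transition state by a few kcal/mol against the separated molecules. From B3LYP-D3(BJ)/def2-SVP to ωB97M-V/def2-TZVP this step's barrier goes from 1.5 kcal/mol to 2.4 kcal/mol: by +0.9 kcal/mol. Of its class 137 steps are computed alike: for them that move has a median of +1.1 kcal/mol, and eight of ten lie between 0.0 kcal/mol and +1.7 kcal/mol: this step lies inside that span. A next step of this class computed alike: its barrier at B3LYP-D3(BJ)/def2-SVP plus the class's median, give or take 1.1 kcal/mol, is what to expect at ωB97M-V/def2-TZVP: it held in eight of ten or more of these steps. This step's own sum, 2.6 kcal/mol, misses its barrier at ωB97M-V/def2-TZVP by 0.2 kcal/mol: within the allowance; with nothing added the two barriers lie 0.9 kcal/mol apart; this step is itself among the 137 steps counted.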